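`Cl[C:1]([CH:8]=[C:5]=[O:3])=[O:4].C[Si](C)(C)[C:6]#[CH:2]>>C[Si](C)(C)[c:6]1[c:5](=[O:3])[cH:8][c:1](Cl)[o:4][cH:2]1`

`Cl[C:1]([CH:8]=[C:5]=[O:3])=[O:4].Fc1ccc([C:6]#[CH:2])cc1>>Fc1ccc(-[c:6]2[c:5](=[O:3])[cH:8][c:1](Cl)[o:4][cH:2]2)cc1`

The pair shown is made of two reactions of a single class: each time, from left to right as drawn, a [4+2] cycloaddition of an alpha-oxoketene with an alkyne to a 4H-pyran-4-one.

One change separates the two drawings: the trimethylsilyl member has a trimethylsilyl group where the 4-fluorophenyl member has a 4-fluorophenyl group. The left-hand side of each holds two molecules. One is common to both members: C1 bears chlorine and a double bond to O4, and a single bond joins it to C8; C8 bears a hydrogen and a double bond to C5, and C5 bears a double bond to O3. The other molecule is an alkyne, with a hydrogen on C2 and the changed group on C6.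

The right-hand side of each is one molecule, a six-membered ring. Its ring atoms, in order, are O4, C1, C8, C5, C6 and C2. Two bonds are new on the right: O4-C2 forms and C5-C6 forms. No connection drawn on the left is gone. O4-C1 drops to a single bond, C8-C5 drops to a single bond, and C1-C8 rises to a double bond. C2-C6, triple on the left, is double on the right.

The changed group stands on C6 on both sides, directly on an atom whose bonds change: C6 is an alkyne carbon on the left, and on the right a ring atom bonded to C5 and C2. In the trimethylsilyl member, silicon is the atom attached to C6. In the 4-fluorophenyl member, a benzene ring carbon is attached there, and the fluorine stands at the ring position opposite that carbon.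

Neither the kind of energy nor the level changes: each number is an electronic reaction energy at B3LYP-D3(BJ)/def2-SVP; lower means further towards the negative; at 1.0 kcal/mol or less apart, two reaction energies are too close to call; both reaction energies are defined alike: the difference between the separate, relaxed molecules of the two sides, with the left-hand side subtracted; in the solvent model no structure is relaxed again: reactants and products stand as optimised in the gas phase.

In the gas phase, -48.2 kcal/mol is computed as the reaction energy of the trimethylsilyl member, -49.1 kcal/mol as that of the 4-fluorophenyl member; neither is named as the lower, since 0.9 kcal/mol is too close to call.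

In a conductor-like polarizable continuum model of acetonitrile the trimethylsilyl member shows a reaction energy of -46.3 kcal/mol, the 4-fluorophenyl member one of -47.9 kcal/mol, so that the 4-fluorophenyl member lies 1.6 kcal/mol lower.

On paper, the 4-fluorophenyl member's reaction forwards and the trimethylsilyl member's backwards add up to an exchange, whose energy is the 4-fluorophenyl member's reaction energy less the trimethylsilyl member's.

As the medium changes, the trimethylsilyl member's reaction energy shifts by +1.9 kcal/mol, the 4-fluorophenyl member's by +1.2 kcal/mol; the difference reads -0.9 kcal/mol in the gas phase and -1.6 kcal/mol in the conductor-like model of acetonitrile and so changes by 0.7 kcal/mol.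

From 229 reactions of this class 333 pairs were formed and counted: a pair's difference changes by a median of 0.4 kcal/mol, against 0.9 kcal/mol for a reaction energy alone, both as sizes; in eight pairs out of ten the change is 1.1 kcal/mol or less; of 217 pairs with a lower member in the gas phase, that member is still the lower in the conductor-like model of acetonitrile in 196, the other one in 1, and the call is too close in 20; the pairs counted for the class include this pair.

If a further pair from the class is to be judged, the difference in the gas phase serves as the estimate in the conductor-like model of acetonitrile, to within 1.1 kcal/mol eight times out of ten; of the 217 ranked pairs the ranking survives in 196; a difference changes by 0.4 kcal/mol in the median, a reaction energy on its own shifts by 0.9 kcal/mol: at least twice as much; the accuracy of the continuum model is not what these counts test.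

Carried over unchanged, this pair's difference would be off by 0.7 kcal/mol, within the 1.1 kcal/mol allowed; the call is too close in the gas phase; in the conductor-like model of acetonitrile the lower reaction energy belongs to the 4-fluorophenyl member.

How often such an estimate holds was counted on some computed cases of the class; for further cases it may hold less often.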